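Student: In `C=C(Cl)CCC(=C)Cl`, where along the path do the two sigma bonds actually trade places, and how high is the barrier?

Start with the ring of atoms in which the bonds change. Written with labels, the reactant is `Cl[C:4](=[CH2:2])[CH2:9][CH2:5][C:6](Cl)=[CH2:1]`. Walk round it: C2 is doubly bonded to C4, C4 is singly bonded to C9, C9 to C5, C5 to C6, and C6 is doubly bonded to C1. That is a chain of six carbon atoms, and when C1 and C2 meet, the reacting atoms form a ring of six atoms, which the optimised transition state shows as a chair. C4 and C6 each carry a chlorine atom, and those chlorine atoms stay where they are throughout.

Now the product, `Cl[C:4]([CH2:2][CH2:1][C:6](Cl)=[CH2:5])=[CH2:9]`. C2-C1 forms. C9-C5 breaks. C4-C9 rises to a double bond, and so does C5-C6. C2-C4 drops to a single bond, and C6-C1 does likewise. Strip the labels away and the product is the same molecule as the reactant; only the atoms have exchanged roles.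

That leaves three open questions. Where do the atoms stand, and what is the energy, at the two ends of the stretch in which the bonds change? Where does the transition state lie in that stretch? Do C2-C1 and C9-C5 change at once or one after the other?

Two conventions are needed. On the energies, barriers are counted from the minimum at the reactant end of the path; unless something else is named they are given in electronic energy, in the gas phase, at B3LYP-D3(BJ)/def2-SVP. On the bonds, by bond order is meant the Wiberg bond order in the IAO basis, by charge the IAO charge.

Look now at the two methylene ends, C1 and C2, and at the link between C9 and C5, close to the reactant end. 1% into the stretch of the path in which the bonds change, the electronic energy at B3LYP-D3(BJ)/def2-SVP in the gas phase stands at 10.8 kcal/mol above the minimum at the reactant end of the path; C2-C1 is 2.58 Å long (bond order 0.06), C9-C5 is 1.58 Å long (0.94).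

Next, the position of the saddle point. In the calculation, the transition state comes at 50% of the stretch of the path in which the bonds change. At the top of the profile stands a barrier of 30.1 kcal/mol in electronic energy above the minimum at the reactant end of the path at B3LYP-D3(BJ)/def2-SVP in the gas phase. A second energy on the same geometry yields a barrier of 35.1 kcal/mol in electronic energy above the minimum at the reactant end of the path at ωB97M-V/def2-TZVP//B3LYP-D3(BJ)/def2-SVP in the gas phase.

Beyond the top, keep your eye on the same two atom pairs and ask what distance now separates C9 from C5, and what has become of the contact between C2 and C1. 77% into the stretch of the path in which the bonds change, the electronic energy at B3LYP-D3(BJ)/def2-SVP in the gas phase stands at 20.5 kcal/mol above the minimum at the reactant end of the path; C2-C1 is 1.63 Å long (bond order 0.89), C9-C5 is 2.23 Å long (0.20).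

What remains is your question about the sequence. Each bond can be followed by the place where its own change is at its midpoint. The computed bond orders show that C2-C1 reaches half of its change at 41% of the stretch of the path in which the bonds change, while C9-C5 reaches half of its change at 59% of that stretch. As for the sequence itself, along the path C2-C1 changes before C9-C5.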